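Bonds to make and break in `C[N:6]=[C:4]=[N:2]CC#N.C[C:10](=[O:8])[OH:9]>>C/[N:6]=[C:4](/[NH:2]CC#N)[O:8][C:10](C)=[O:9]`: N2-H9 and C4-O8 form, O9-H9 breaks. The step drawn here, read from left to right, is an addition of a carboxylic acid to a carbodiimide over a ring of six, giving the O-acylisourea.

Reading the left side: in the carbodiimide `C[N:6]=[C:4]=[N:2]CC#N`, C4 sits between N2 and N6 with a double bond to each. N6 carries a methyl group, N2 a methylene that bears the cyano group. In the acid `C[C:10](=[O:8])[OH:9]`, C10 carries a methyl group, O8 as the carbonyl oxygen, and O9, which holds H9. So H9 has to pass from O9 to N2, and O8 has to attach to C4.

On the right, in `C/[N:6]=[C:4](/[NH:2]CC#N)[O:8][C:10](C)=[O:9]`, C4 is bonded to N2, N6 and O8, N2 carries the former H9 and keeps its methylene, and C10 still holds both oxygens. Those two oxygens trade roles: O8 is drawn double to C10 in the acid and single in the product, O9 the reverse. N2-C4 drops to a single bond, O8-C10 drops to a single bond and C10-O9 rises to a double bond. The cyano group and both methyl groups are drawn alike on the two sides.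

Things to settle along the path: where the transition state stands, how high it is, and in what order the bonds change. Conventions for these notes: the level is B3LYP-D3(BJ)/def2-SVP in the gas phase and the energies are given in electronic energy, unless something else is named; a barrier is counted from the complex of the two partners. Also, by bond order is meant the Wiberg bond order in the IAO basis, by charge the IAO charge.

Look at H9 between N2 and O9, and at C4-O8: 27% into the stretch of the path in which the bonds change, the electronic energy at B3LYP-D3(BJ)/def2-SVP in the gas phase stands at 10.9 kcal/mol above the complex of the two partners; N2-H9 is 1.52 Å long (bond order 0.23), C4-O8 is 2.15 Å long (0.13), O9-H9 is 1.03 Å long (0.63).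

Where does the transition state lie? The transition state is reached at 42% of the stretch of the path in which the bonds change. How high is that point? The calculation finds a barrier of 15.2 kcal/mol at B3LYP-D3(BJ)/def2-SVP in the gas phase, in electronic energy, above the complex of the two partners. Beside it stands a barrier of 17.5 kcal/mol at ωB97M-V/def2-TZVP//B3LYP-D3(BJ)/def2-SVP in the gas phase, in electronic energy, above the complex of the two partners.

How far have the bonds gone there, counted in bond order? At the transition state the three forming and breaking bonds stand, on average, at 43% of their change in bond order; under 40% counts as early and over 60% as late, so it is central; the per cent of the stretch measures something else, the place on the way. At that point, which of N2-H9 and O9-H9 has come further? At the transition state, N2-H9 and O9-H9 are about equally far along. And do the bonds change together or one after the other? Along the path N2-H9 and O9-H9 change together. The path has a single stage.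

Then look at C4-O8 beside N2-H9 and O9-H9: 99% into the stretch of the path in which the bonds change, the electronic energy at B3LYP-D3(BJ)/def2-SVP in the gas phase stands at 4.5 kcal/mol below the complex of the two partners; N2-H9 is 1.02 Å long (bond order 0.80), C4-O8 is 1.44 Å long (0.88), O9-H9 is 1.70 Å long (0.09).

The path goes on beyond the point at 99% of that stretch: the energy there is still 4.2 kcal/mol above the minimum at the product end of the path. The step comes with a -8.7 kcal/mol reaction energy at B3LYP-D3(BJ)/def2-SVP in the gas phase, in electronic energy, between the minima at the two ends of the path.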